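How much does the barrier of this step depend on the kind of calculation, and what do I allow for on the next step of its class?

Start with the structures as drawn: `C[N+:4]([C-:3](c1ccccc1)[CH:5]=[CH2:2])=[CH2:9]>>C[N:4]1[C:3](c2ccccc2)=[CH:5][CH2:2][CH2:9]1`. The step drawn here, read from left to right, is a 1,5-electrocyclisation of a C-vinyl azomethine ylide.

The reactant is an open chain that carries one phenyl group and one methyl group, and each of them sits directly on a reacting atom. The phenyl group stands on C3, which carries the formal negative charge. The methyl group stands on N4, which carries the formal positive charge. N4 and C3 are bonded to each other, so the two formal charges lie on neighbouring atoms, and the molecule as a whole has no net charge. From N4 a double bond runs to C9, a methylene end with two hydrogens and no other substituent. From C3 a single bond runs to C5, a carbon with one hydrogen, and C5 is doubly bonded to C2, a second methylene end. Read along the chain, the five atoms run C9, N4, C3, C5, C2, with a methylene end at each terminus.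

Now the bonds. The two termini of that chain join: C9-C2 is the one bond that forms. N4-C9 drops to a single bond. C5-C2 drops to a single bond. C3-C5 rises to a double bond. No hydrogen moves from one atom to another. The product holds a new ring of five atoms, closed by C9-C2. In it C3 bears the phenyl group and a double bond to C5, while N4 bears the methyl group and no formal charge.

The geometries come from B3LYP-D3(BJ)/def2-SVP; the barriers, electronic energies in the gas phase, count from the reactant at its lowest located minimum. 10.8 kcal/mol at M06-2X/def2-TZVP, 8.8 kcal/mol at ωB97M-V/def2-TZVP: this step's barrier moves by -2.0 kcal/mol between the two. Of its class 93 steps are computed alike: for them that move has a median of -1.6 kcal/mol, and eight of ten lie between -2.4 kcal/mol and -1.4 kcal/mol: this step lies inside that span. What to allow for on a next step of this class computed alike: 0.8 kcal/mol around the barrier at M06-2X/def2-TZVP with the class's median added, as in eight of ten or more of these steps. For this step the sum is 9.2 kcal/mol and the barrier at ωB97M-V/def2-TZVP 8.8 kcal/mol: 0.4 kcal/mol apart, within the allowance; with nothing added the two barriers lie 2.0 kcal/mol apart; this step is itself among the 93 steps counted.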